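In `Brc1ccc([C:1]([CH2:4][O:2][CH:9]=[CH2:5])=[CH2:8])cc1` the carbon C1 bears the bromophenyl ring, the terminal methylene C8 through a double bond, and the methylene C4. C4 is bonded to the oxygen O2, and O2 carries a vinyl group made of C9 and the terminal methylene C5. The chain C8, C1, C4, O2, C9, C5 thus has a double bond at each end and a carbon-oxygen single bond in its middle.

What has to change to reach `Brc1ccc([C:1](=[CH2:4])[CH2:8][CH2:5][CH:9]=[O:2])cc1`? C5-C8 forms and O2-C4 breaks. C9-O2 rises to a double bond, which gives the aldehyde, and C4-C1 rises to a double bond. C5-C9 drops to a single bond, and so does C1-C8. The bromophenyl ring stays on C1 throughout.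

What shape does the saddle point take? There the reacting atoms form a ring of six atoms, in a boat shape. This saddle point and the minima on both sides of it were optimised at B3LYP-D3(BJ)/def2-SVP in the gas phase; the other levels are single points on those geometries.

How high is the barrier, and how does the number depend on the level named with it? A convention comes before any energy: what follows is electronic energy at B3LYP-D3(BJ)/def2-SVP in the gas phase wherever nothing else is named, with each barrier counted from the reactant at its lowest located minimum.

What does a change of level do while the basis set is kept? In the calculation, going from B3LYP-D3(BJ)/def2-SVP to PBE0-D3(BJ)/def2-SVP//B3LYP-D3(BJ)/def2-SVP, in electronic energy in the gas phase, raises the barrier, counted from the reactant at its lowest located minimum, by 2.9 kcal/mol.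

What does the level with the triple-zeta basis set do? Here going from B3LYP-D3(BJ)/def2-SVP to ωB97M-V/def2-TZVP//B3LYP-D3(BJ)/def2-SVP, in electronic energy in the gas phase, raises the barrier, counted from the reactant at its lowest located minimum, by 5.4 kcal/mol.

Which barriers stand behind these two shifts? Taken in the same order of levels, with the saddle point and the minima on both sides kept as optimised at B3LYP-D3(BJ)/def2-SVP, the barrier in electronic energy above the reactant at its lowest located minimum in the gas phase comes to 29.4 kcal/mol at B3LYP-D3(BJ)/def2-SVP, 32.3 kcal/mol at PBE0-D3(BJ)/def2-SVP and 34.8 kcal/mol at ωB97M-V/def2-TZVP.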